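`C/[N+:5]([O-:2])=[CH:9]/c1cccc(Cl)c1.C[C:6]#[C:1]C(F)F`

Right, the drawing comes before anything else. On one partner, C9 carries a single hydrogen and a chlorophenyl ring, and it is double-bonded to N5. N5 carries a methyl group and O2, and it bears the positive formal charge. O2 bears the negative one. On the other partner, the triple bond runs between C6 and C1. C6 carries a methyl group. C1 carries a difluoromethyl group. That covers the substituents, so I write the whole thing down now. The reaction as drawn is `C/[N+:5]([O-:2])=[CH:9]/c1cccc(Cl)c1.C[C:6]#[C:1]C(F)F>>C[N:5]1[O:2][C:1](C(F)F)=[C:6](C)[C@@H:9]1c1cccc(Cl)c1`. The step drawn here, read from left to right, is a 1,3-dipolar cycloaddition of a nitrone to an alkyne.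

Now I read the changes off the two sides. C9-C6 forms. O2-C1 forms. That makes two new bonds, and they tie the two molecules into one. C9-N5 drops to a single bond. C6-C1 is triple on the left and double on the right. The formal charges on N5 and O2 are gone on the right. The product holds a ring of five atoms. Walking round it, I meet N5, O2, C1, C6 and C9, and then N5 again. So the oxygen ends up on the carbon with the difluoromethyl group, and C9 ends up on the carbon with the methyl group. C9 keeps its hydrogen and its chlorophenyl ring.

That settles the drawing. What it leaves open is the energy, and I fix my terms for that now. Unless something else is named, barriers are counted from the complex of the two partners and given in electronic energy, in the gas phase, at B3LYP-D3(BJ)/def2-SVP. The bond orders are of Wiberg's kind, in the IAO basis.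

I take the two forming bonds, C9-C6 and O2-C1. The point at 2% of the stretch of the path in which the bonds change has an electronic energy at B3LYP-D3(BJ)/def2-SVP in the gas phase of 12.1 kcal/mol above the complex of the two partners, with 2.73 Å for C9-C6 (bond order 0.05), 2.44 Å for O2-C1 (0.07).

Now the top of the path. How high is it? The calculation gives a barrier of 22.3 kcal/mol in electronic energy above the complex of the two partners at B3LYP-D3(BJ)/def2-SVP in the gas phase. Beside that stands a barrier of 22.6 kcal/mol in electronic energy above the complex of the two partners at ωB97M-V/def2-TZVP//B3LYP-D3(BJ)/def2-SVP in the gas phase.

Where does the transition state lie? 45% of the stretch of the path in which the bonds change lies before the transition state. How far have the two forming bonds come there? Early or late is judged here by the bond orders: on average the two forming bonds have come 34% of their way at the transition state (early under 40%, late over 60%), which makes it early; the place on the way, in per cent of the stretch, is a second measure.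

I note the overall form of the path and commit to it. The path has a single stage.

I return to C9-C6 and O2-C1. The point at 99% of the stretch of the path in which the bonds change has an electronic energy at B3LYP-D3(BJ)/def2-SVP in the gas phase of 17.7 kcal/mol below the complex of the two partners, with 1.58 Å for C9-C6 (bond order 0.93), 1.43 Å for O2-C1 (0.97). The point at 99% of that stretch is not the path's end: its energy stands 13.3 kcal/mol above the minimum at the product end of the path. The whole step has a reaction energy that comes to -31.0 kcal/mol in electronic energy between the minima at the two ends of the path at B3LYP-D3(BJ)/def2-SVP in the gas phase.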